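Let us begin at the reactant end of the path, with every bond as it is drawn. The molecule in front of you is `COC(=O)C[C@H:8](C)[C:6](=O)[N:9]=[N+:4]=[N-:7]`. Find C6, the carbonyl carbon. On one side it is bonded to C8, the stereocentre that carries a methyl group and the methylene leading to the methyl ester. On the other side it is bonded to N9, and N9 is joined through N4 to the terminal N7.

Now look at the products, `COC(=O)C[C@H:8](C)[N:9]=[C:6]=O` and `[N:4]#[N:7]`. What has to happen? N9-N4 breaks, and N4 leaves with N7 as dinitrogen. C8-C6 breaks. C8-N9 forms, so that the carbon stereocentre ends up on nitrogen. The drawn structures also show that C6-N9 rises to a double bond and N4-N7 to a triple bond. The whole change reads `COC(=O)C[C@H:8](C)[C:6](=O)[N:9]=[N+:4]=[N-:7]>>COC(=O)C[C@H:8](C)[N:9]=[C:6]=O.[N:4]#[N:7]`.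

That leaves you with questions. Does the dinitrogen go while C8 moves across, or does one event come ahead of the other? Where on the path does the transition state lie? How high is the climb?

Two conventions before we walk. For the bonds, by bond order is meant the Wiberg bond order in the IAO basis. For the energies, what follows is electronic energy at B3LYP-D3(BJ)/def2-SVP in the gas phase wherever nothing else is named, with each barrier counted from the minimum at the reactant end of the path.

Stand at the start of the stretch and look at the three atoms around the carbonyl group, C8, C6 and N9, and at the link from N9 to N4. In the calculation, 2% into the stretch of the path in which the bonds change, the electronic energy at B3LYP-D3(BJ)/def2-SVP in the gas phase stands at 14.7 kcal/mol above the minimum at the reactant end of the path; C8-N9 is 2.39 Å long (bond order 0.02), C8-C6 is 1.54 Å long (0.93), N9-N4 is 1.41 Å long (1.23).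

What do you watch next? Keep your eye on the nitrogen-nitrogen link and on the distance from C8 to N9, and ask which of them moves. On the sequence the computed path is plain: along the path N9-N4 changes before C8-N9. And the carbon-carbon bond that must be given up? Here too, along the path N9-N4 changes before C8-C6. You can pin the departure of dinitrogen to a place: N9-N4 reaches half of its change at 16% of the stretch of the path in which the bonds change.

Where is the top? The transition state lies at 24% of that stretch. Judging its character is the next thing to ask, and judged by how far the bond changes have come, the transition state is early. Is there a resting place along the way? The path runs in one stage.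

How high is that top? The path itself has a barrier in electronic energy above the minimum at the reactant end of the path at B3LYP-D3(BJ)/def2-SVP in the gas phase that comes to 35.1 kcal/mol. A single-point energy on the same geometries yields a barrier in electronic energy above the minimum at the reactant end of the path at ωB97M-V/def2-TZVP//B3LYP-D3(BJ)/def2-SVP in the gas phase that comes to 26.8 kcal/mol.

Now go on to the product end. Look once again at C8 and its two neighbours, C6 and N9, and at the distance from N9 to N4. At the end of the stretch, 99% into the stretch of the path in which the bonds change, the electronic energy at B3LYP-D3(BJ)/def2-SVP in the gas phase stands at 26.5 kcal/mol below the minimum at the reactant end of the path; C8-N9 is 1.51 Å long (bond order 0.88), C8-C6 is 2.14 Å long (0.05), N9-N4 is 2.76 Å long (0.01).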